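`[BH3-:5][NH3+:3].C[C:4](C)=[N:2]c1cc(F)cc(F)c1`

Study notes, reading the drawing before anything else. C4 carries two methyl groups and a double bond to N2, and N2 carries a phenyl ring with two fluorines, each meta to N2. The whole step as drawn: `[BH3-:5][NH3+:3].C[C:4](C)=[N:2]c1cc(F)cc(F)c1>>[BH2:5][NH2:3].C[CH:4](C)[NH:2]c1cc(F)cc(F)c1`. As drawn, from left to right, this step is a transfer of two hydrogens from an amine borane to an imine. On the left, the amine borane is `[BH3-:5][NH3+:3]`, with B5 bonded to N3, a formal minus on B5 and a formal plus on N3. B5 holds three hydrogens, H5 among them, and N3 holds three, H3 among them. The imine is `C[C:4](C)=[N:2]c1cc(F)cc(F)c1`, with no hydrogen on C4 or N2. On the right stand two molecules. One is `[BH2:5][NH2:3]`: B5 and N3 each hold two hydrogens, and neither has a formal charge. The other is `C[CH:4](C)[NH:2]c1cc(F)cc(F)c1`, an amine in which C4 has four single bonds, the former H5 being on one of them, and N2 has three, the former H3 being on one of them. H3-N2 and H5-C4 are new bonds on the product side. H3-N3 and B5-H5 are lost. C4-N2 drops to a single bond. Reaction energies are differences between the separate, relaxed molecules of the two sides; electronic energies in the gas phase are used throughout; one set of geometries, optimised at B3LYP-D3(BJ)/def2-SVP, serves both levels. At B3LYP-D3(BJ)/def2-SVP this step's reaction energy is -30.0 kcal/mol; at B3LYP-D3(BJ)/def2-TZVP it is -28.1 kcal/mol; the shift is +1.9 kcal/mol. Among the 127 steps counted for this class, the median shift is +1.1 kcal/mol, with eight of ten between +0.5 kcal/mol and +1.8 kcal/mol; among those counted, this step lies over that span. As to a further step of the class, the class's rule gives its reaction energy at B3LYP-D3(BJ)/def2-TZVP as the one at B3LYP-D3(BJ)/def2-SVP plus 1.1 kcal/mol, usually to within 0.7 kcal/mol, as far as that span reaches from the median; that margin is on the change of level alone. This step by the rule: -30.0 kcal/mol plus 1.1 kcal/mol comes to -28.9 kcal/mol; the calculation at B3LYP-D3(BJ)/def2-TZVP has -28.1 kcal/mol, a gap of 0.8 kcal/mol, outside the margin.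

How often such an estimate holds was counted on some computed cases of the class; for further cases it may hold less often.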